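What happens to the bonds of this ring when it gives up its sulfur, and how far does the barrier of such a step depend on the calculation behind it?

The bonds to be broken in `CC(C)(C)[C@@H:7]1[CH:2]=[CH:1][CH2:5][S:4]1(=O)=O>>CC(C)(C)/[CH:7]=[CH:2]/[CH:1]=[CH2:5].O=[S:4]=O` are C7-S4 and C5-S4, and the bonds that change their order are C7-C2, C1-C5 and C2-C1. As drawn, from left to right, this step is a cheletropic loss of sulfur dioxide from a 3-sulfolene to a diene. Take the reactant, `CC(C)(C)[C@@H:7]1[CH:2]=[CH:1][CH2:5][S:4]1(=O)=O`, atom by atom. Its ring has five members: S4, C7, C2, C1 and C5. S4 carries two oxygens, each by a double bond. C7 is the ring carbon on S4 that holds the tert-butyl group and one hydrogen, and it is a stereocentre as drawn. C5 is the other carbon on S4, a methylene with two hydrogens and no substituent. Between them lie C2 and C1, each with one hydrogen, joined by the one carbon-carbon double bond of the ring. Two bonds break, both at S4, and S4 leaves with its two oxygens as sulfur dioxide. The carbon chain of C7, C2, C1 and C5 stays whole, and no atoms that were apart become bonded. In the open-chain product, C7-C2 rises to a double bond, C1-C5 rises to a double bond, and C2-C1 drops to a single bond. C7 now bears the tert-butyl group and one hydrogen on a double bond drawn trans, its stereocentre gone, and C5 is a terminal methylene.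

Geometries from B3LYP-D3(BJ)/def2-SVP; on them electronic energies in the gas phase, barriers from the reactant at its lowest located minimum. This step's barrier reads 18.3 kcal/mol at B3LYP-D3(BJ)/def2-SVP and 31.0 kcal/mol at ωB97M-V/def2-TZVP, a move by +12.7 kcal/mol. Of its class 477 steps are computed alike: for them that move has a median of +14.2 kcal/mol, and eight of ten lie between +13.2 kcal/mol and +15.4 kcal/mol: this step lies under the lower end of that span. The barrier at B3LYP-D3(BJ)/def2-SVP with the class's median added came within 1.2 kcal/mol of the barrier at ωB97M-V/def2-TZVP in eight of ten or more of these steps: allow for as much on a next step of the class. For this step the sum did not come within the allowance: 32.5 kcal/mol, 1.5 kcal/mol from its barrier at ωB97M-V/def2-TZVP.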